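Here is the step: `[Pd+:4]([c:5]1c(ccs1)CO[C@H]1[C@H](Sc2ccc(F)cc12)Cn1cncc1)(<-[P:3](C)(c1ccccc1)C)<-[OH:2][B-:1]1([c:6]2ccc(cc2)F)OCCO1>>[Pd:4]([c:5]1sccc1CO[C@@H]1c2c(ccc(c2)F)S[C@@H]1Cn1ccnc1)(<-[P:3](C)(c1ccccc1)C)(<-[OH:2][B:1]1OCCO1)[c:6]1ccc(cc1)F` Start at the imidazole ring on the far end of the thienyl arm. A methylene leads from it to a sulfur ring fused to a fluorobenzene, then an ether oxygen and another methylene lead on to a thiophene, and its carbon C5 sits on Pd4. Pd4 carries dimethylphenylphosphine through P3. O2 is a hydroxyl oxygen held to both Pd4 and B1, and B1 sits in a glycol ring and carries the fluorophenyl group through C6. At the start C6 is bound to B1 and already reaches the fourth site on Pd4. The step is a transmetalation from boron to palladium. C6 leaves B1 for Pd4. A neural network potential named OrbMol v2 gave both geometries and energies.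

The forecaster saw a cationic palladium held by C5, P3 and O2, with C6 already leaning on the metal opposite P3, and judged the ring of Pd4, O2, B1 and C6 preorganised, needing little reorganisation. The step looked like a slide of C6 from boron to palladium, with B1 relaxing toward a neutral trigonal centre supported by its ring oxygens, which made the aryl a good leaving group. The positive metal and the anionic boronate seemed to push the transfer along strongly. Yet the forecaster reckoned that placing carbon opposite the strongly donating phosphine would add some cost and keep the new bond long, and that the strained saddle would carry a moderate price, early to central along the path. The product, with a true metal-aryl bond and a neutral ester still held through O2, looked clearly downhill, though the weak donor opposite the thienyl carbon limited the gain.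

Now the calculation, energy first. Gas-phase electronic energy is meant, measured from the starting form. The path from the first minimum to the transition state costs a barrier of 9.0 kcal/mol. The path started from one initial conformer. The guess for the barrier, 12.0 kcal/mol, proved 3.0 kcal/mol too high. The second minimum sits 3.6 kcal/mol below the first, leaving 12.6 kcal/mol for the reverse step. The forecast of -10.0 kcal/mol for the end minus the start turned out 6.4 kcal/mol too low.

Next, the bonds that carry the transfer. Pd4-C6 is 2.37 Å in the first minimum, 2.15 Å in the transition structure and 2.03 Å in the second minimum. The guess of 2.20 Å for the forming bond at the saddle point was 0.05 Å too long. C6-B1 runs from 1.64 Å in the first minimum to 2.00 Å at the saddle point. The guess for the breaking bond at the saddle point, 1.85 Å, proved 0.15 Å too short.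

Now the oxygen side of the ring. B1-O2 is 1.52 Å in the first minimum, 1.46 Å at the saddle and 1.38 Å in the second minimum. At the saddle point the total of the angles between the oxygens at B1 comes to 344°; it is 328° in the first minimum and 360° in the second minimum. Then the remaining contacts on the metal. Pd4-O2 moves from 2.11 Å in the first minimum to 2.13 Å in the transition structure, and at the transition state Pd4-C5 stands at 1.98 Å; it is 1.97 Å in the first minimum and 1.97 Å in the second minimum. In the first minimum the angle C5-Pd4-C6 is 107°, at the saddle point 93°, in the second minimum 86°. The potential was fitted to ωB97M-V in def2-TZVPD. Around Pd4, C6 faces P3 and O2 faces C5 in the transition state. No further arrangement of the groups round palladium was computed.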